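`[Pd:1](<-[C:4]1N(c2c(C)cc(cc2C)C)C=CN1c1c(cc(C)cc1C)C)([C@@H:5](C(=O)OC)[CH2:3]c1cnc(NS(=O)(=O)c2c(C#N)c(Cl)ccc2)c(OC)n1)[Br:2]`

We start with what stays put: the methyl ester on C5, the pyrazine ring on C3 with its methoxy group, and the sulfonamide nitrogen that links that ring to a benzene ring carrying cyano and chloro groups all come through this step untouched. Each of C5 and C3 also keeps one hydrogen of its own. With that fixed frame in mind, we put the step on the board.

`[Pd:1](<-[C:4]1N(c2c(C)cc(cc2C)C)C=CN1c1c(cc(C)cc1C)C)([C@@H:5](C(=O)OC)[CH2:3]c1cnc(NS(=O)(=O)c2c(C#N)c(Cl)ccc2)c(OC)n1)[Br:2]>>[PdH:1]<-1([Br:2])(<-[CH:5](=[CH:3]1c1cnc(NS(=O)(c2cccc(Cl)c2C#N)=O)c(OC)n1)C(OC)=O)<-[C:4]1N(C=CN1c1c(cc(C)cc1C)C)c1c(C)cc(cc1C)C`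

What happens here is the loss of a beta hydrogen from a palladium alkyl to the metal. Arrows mark atoms through which ligands lend electrons to the metal, and neighbouring carbons with arrows are held side-on as one unit. Both geometries and energies were computed with the neural network potential OrbMol v2.

We read the metal first, then the atoms that move. In the starting complex Pd1 holds a dimesityl imidazolylidene carbene and bromide. C4 sits between the two ring nitrogens, and C5 hangs on Pd1 by an ordinary single bond, with C3 as its neighbour along the chain. As drawn, Pd1-H3 forms, and C3-H3 breaks; C3 joins Pd1 as part of the bound alkene.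

The drawing leaves three questions on the board. Does anything tie H3 and C3 to the metal before the hydrogen moves? At the start H3 and C3 are held by Pd1 in an agostic contact, which the drawing does not show. Which groups face each other across Pd1? At the start C5 stands across Pd1 from C4, at the end the former H3 from Br2, and no rearranged form was examined. Which way do the ester and the pyrazine ring point on the alkene?

At the end the two groups on the bound alkene stand on opposite sides of the double bond.

Now we let the distances tell the shape, and we begin with the travelling hydrogen. In the starting form C3-H3 is 1.22 Å, at the top of the barrier 1.64 Å. Pd1-H3 is 1.56 Å at the top of the barrier and 1.53 Å in the final form.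

Next we turn to the pair of carbons that becomes the alkene. Pd1-C3 is 2.26 Å in the starting form and 2.20 Å at the top of the barrier. Pd1-C5 moves from 2.05 Å in the starting form to 2.13 Å at the top of the barrier and to 2.24 Å in the final form. In the starting form C5-C3 is 1.48 Å, at the top of the barrier 1.41 Å, in the final form 1.36 Å.

Then we check the groups that remain on the metal throughout. Pd1-C4 runs from 2.06 Å through 2.03 Å at the top of the barrier to 1.99 Å. Pd1-Br2 moves from 2.45 Å through 2.50 Å at the top of the barrier to 2.55 Å. The angle C4-Pd1-H3 passes from 89° at the top of the barrier to 80° in the final form.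

That gives us the three shapes, and we can turn to the energies. OrbMol v2 was fitted to ωB97M-V/def2-TZVPD, and a small network trained at that level on like steps corrected its electronic energies. Zero-point energy is left out of the electronic energies, and a hydrogen moves in this step. The measure is gas-phase electronic energy, from the first minimum.

From that zero we read a 1.6 kcal/mol barrier. A single starting conformer stands behind the barrier. The step ends 3.1 kcal/mol below its start. In one direction, forward or back, the barrier is near the error of the method.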